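The bonds to make and break, by their atom labels, can be read from this drawing: `C[c:5]1[n:9][n:6][cH:8][n:4][n:10]1.C[C:11]#[CH:7]>>C[C@:5]12[N:9]=[N:6][C@H:8]([N:4]=[N:10]1)[C:11](C)=[CH:7]2`. As drawn, from left to right, this step is a Diels-Alder reaction of an azine with an alkyne. Two bonds have to be made, C5-C7 and C8-C11, and no pair of atoms joined on the left side comes apart on the right. The left side holds two molecules. One is a methyltetrazine, a six-membered ring of four nitrogens and two carbons, with a nitrogen pair between C5 and C8 on each side of the ring. The other is propyne, with its triple bond between C7 and C11. At the reacting atoms, C5 carries the ring's methyl group and C8 a hydrogen, while C11 carries the methyl group of propyne and C7 a hydrogen. The new bond C5-C7 therefore joins the two reacting carbons that carry methyl and hydrogen in that order, and C8-C11 joins those that carry hydrogen and methyl. The right side holds one molecule, a bicycle with C5 and C8 as its bridgeheads and with three bridges of two atoms each, N9-N6, N10-N4 and C7-C11. C7-C11 drops to a double bond. C5-N9, C5-N10, N6-C8 and N4-C8 each drop to a single bond. N9-N6 and N10-N4 each rise to a double bond. C5 and C8 are drawn as stereocentres on the product side. A reaction energy here is the product side's energy less the reactant side's, taken between the separate, relaxed molecules of the two sides; the class is one in which two molecules become one; energies, geometries and harmonic frequencies alike come from B3LYP-D3(BJ)/def2-SVP, gas phase; 298.15 K, every species an ideal gas at 1 atm; the entropy term means minus the temperature times the entropy of the product side less that of the reactant side, so lost entropy shows as a plus. This step has an electronic reaction energy of -39.1 kcal/mol; in free energy it stands at -21.7 kcal/mol: a correction of +17.4 kcal/mol. One molecule is left where two moved and turned freely, their lost motion now vibration: the entropy term alone comes to +15.2 kcal/mol; beside the entropy term stands +2.2 kcal/mol of zero-point energy and thermal enthalpy. Across all classes, over 30,148 computed steps in which two molecules become one (none larger than 28 non-hydrogen atoms), the corrections have their median at +18.1 kcal/mol; +16.0 kcal/mol to +19.8 kcal/mol holds four in five; so the rule by the count of molecules reads, for a step of no known class: its electronic reaction energy plus 18.1 kcal/mol, with 2.1 kcal/mol as the margin. That count is mostly of cycloadditions, though, and a whole class of any kind can lie outside its margin, often at about 15 kcal/mol. For the 182 steps counted in this class alone the correction has a median of +17.7 kcal/mol and spans +15.7 kcal/mol to +19.3 kcal/mol in four cases of five; this step's own correction lies inside that range. Knowing the class sharpens the estimate: add 17.7 kcal/mol to the electronic reaction energy of a further step to reach the one in free energy, margin 2.0 kcal/mol, that range's farthest reach from its median, which covers at least four in five of the counted steps; the margins told here describe the correction's spread, not the reaction energy's accuracy. For this step the estimate by the count of molecules is -21.0 kcal/mol, the computed value -21.7 kcal/mol: 0.7 kcal/mol away, inside the count's margin of 2.1 kcal/mol. By the class's median, -39.1 kcal/mol plus 17.7 kcal/mol, the estimate for this step is -21.4 kcal/mol: a gap of 0.3 kcal/mol to the computed -21.7 kcal/mol, inside the class's margin of 2.0 kcal/mol; of the two the class's rule lands nearer.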